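Student: How high is the barrier when the methyl group of `CC(=O)C(=O)C(C)(C)O` moves over to the neighbouring carbonyl carbon, and what does the transition state look like?

Let us take it the way a forecaster did who saw only the drawn structures. The forecaster thought at once of a hydroxyl group and a ketone exchanging places. The labelled reaction is `CC(=O)[C:2](=[O:3])[C:4](C)([OH:6])[CH3:7]>>CC(=O)[C:2]([OH:3])([CH3:7])[C:4](C)=[O:6]`. Reading it off the drawing, four bonds are at stake. C4-C7 breaks, and C7-C2 forms, so the methyl carbon C7 passes from the carbinol carbon to the carbonyl carbon next to it. O6-H6 breaks, and O3-H6 forms, so the hydroxyl hydrogen passes from one oxygen to the other. C4-O6 rises to a double bond, and C2-O3 drops to a single bond. The product is `CC(=O)C(C)(O)C(C)=O`.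

On the barrier, the forecaster reasoned that no acid and no base lends a hand here. It thought of methyl as a poor migrating group when set beside hydride. The acetyl group on C2 was thought to help somewhat by steadying the negative character emerging on O3, but the forecaster judged that this help would not bring the barrier down by much.

On the proton, the forecaster pictured a bent bridge between the two oxygen atoms, and it reasoned that both oxygen-hydrogen distances should be stretched at the saddle point. The forecaster argued that O3 would turn alkoxide-like as the methyl group leaves C4. The proton should then be pulled noticeably toward O3 without being handed over, so the distance to O3 was expected to be slightly longer than the distance to O6.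

On the position of the saddle point, the forecaster judged that both the methyl shift and the proton transfer would be roughly midway.

Now to what the calculation gives, geometry before energy. The reacting atoms form a ring of six atoms at the transition state. The two bonds that break start from C4-C7 at 1.54 Å at the reactant end of the path and O6-H6 at 0.97 Å. The saddle point located by the calculation shows C7-C2 at 1.94 Å and O3-H6 at 1.61 Å and C4-C7 at 2.12 Å and O6-H6 at 1.04 Å at the transition state, and it carries a single imaginary frequency of 480i cm-1.

How far has each bond come at that point? To answer that we need a convention: the bond orders are of Wiberg's kind, in the IAO basis and the charges are IAO charges, at B3LYP-D3(BJ)/def2-SVP. For the carbon skeleton the calculation finds that C4-C7 stands at 66% of its change in bond order at the transition state, and that C7-C2 stands at 46% of its change in bond order. For the proton it finds that O6-H6 stands at 21% of its change in bond order, and that O3-H6 stands at 19% of its change in bond order. Across the set, on average the four forming and breaking bonds stand at 38% of their change in bond order. As for the course of events, along the path the bonds change in one stage, and along the path O6-H6 lags behind C4-C7.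

The charges tell where the electrons go. The calculation puts -0.38 e on O3 at the reactant end of the path and -0.59 e on O3 at the transition state.

Now the energy, which also needs its convention: the level is ωB97M-V/def2-TZVP//B3LYP-D3(BJ)/def2-SVP in the gas phase and the energies are given in electronic energy, unless something else is named; a barrier is counted from the minimum at the reactant end of the path. The calculation gives a 41.4 kcal/mol barrier in electronic energy above the minimum at the reactant end of the path at ωB97M-V/def2-TZVP//B3LYP-D3(BJ)/def2-SVP in the gas phase. For the whole step it gives a reaction energy of -6.7 kcal/mol in electronic energy between the minima at the two ends of the path at ωB97M-V/def2-TZVP//B3LYP-D3(BJ)/def2-SVP in the gas phase.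

That leaves the comparison, item by item. On the height of the climb: the blind forecast of 35.0 kcal/mol for the barrier in electronic energy above the minimum at the reactant end of the path at ωB97M-V/def2-TZVP//B3LYP-D3(BJ)/def2-SVP in the gas phase came out 6.4 kcal/mol too low. On the bond that H6 is leaving: the blind forecast of 1.15 Å for O6-H6 at the transition state came out 0.11 Å too long, which counts as a hit. On the bond that H6 is making: the forecast of 1.25 Å for O3-H6 came out 0.36 Å too short. On where the saddle point lies along the path: the blind forecast that the transition state would be central does not hold: the saddle point is early.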